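Student's question: how high is the barrier of this step, and what exactly does that number count from?

Start with the drawing: `CC(=O)/[CH:7]=[CH:1]/[CH2:3][Se@:4](C)=[O:8]>>CC(=O)[C@@H:7]([CH:1]=[CH2:3])[O:8][Se:4]C`. On the left, C7 carries the acetyl group and is double-bonded to C1. C1 is joined to the methylene carbon C3, and C3 is joined to Se4, which bears a methyl group and O8. On the right, O8 sits on C7 and still holds Se4, while C3 has become the terminal carbon of a new alkene. So C7-O8 forms and C3-Se4 breaks in the same step. As drawn, C1-C3 rises to a double bond, C7-C1 drops to a single bond and Se4-O8 drops to a single bond. At the transition state the reacting atoms form a ring of five atoms.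

As drawn, from left to right, this step is a [2,3]-sigmatropic rearrangement of an allylic sulfoxide or selenoxide (the Mislow-Evans type).

The forecaster reasoned that the weak carbon-selenium bond and the polarized selenium-oxygen bond should keep the climb easy. It also thought the acetyl group should mildly assist oxygen attack at C7. The forecaster reasoned that a strong new carbon-oxygen bond should carry the step downhill. The forecaster judged that lost conjugation between the carbonyl and the C7-C1 double bond would trim that driving force.

One saddle point can carry several correct barriers, so we first fix what is being counted. Here the level is ωB97M-V/def2-TZVP//B3LYP-D3(BJ)/def2-SVP in the gas phase, the energies are given in electronic energy and a barrier is counted from the reactant at its lowest located minimum, unless something else is named. For this step the calculation gives an 18.6 kcal/mol barrier at ωB97M-V/def2-TZVP//B3LYP-D3(BJ)/def2-SVP in the gas phase, in electronic energy, above the reactant at its lowest located minimum.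

The blind forecast of 15.0 kcal/mol for the barrier in electronic energy above the reactant at its lowest located minimum at ωB97M-V/def2-TZVP//B3LYP-D3(BJ)/def2-SVP in the gas phase turned out 3.6 kcal/mol too low.

Now the starting point of the count. A second zero is available for the same saddle point, and it yields a 17.3 kcal/mol barrier at ωB97M-V/def2-TZVP//B3LYP-D3(BJ)/def2-SVP in the gas phase, in electronic energy, above the minimum at the reactant end of the path.

The level of theory comes next. Level after level on the same structures (the saddle point and the minima on both sides, from B3LYP-D3(BJ)/def2-SVP), the barrier in electronic energy above the reactant at its lowest located minimum in the gas phase reads 9.4 kcal/mol at B3LYP-D3(BJ)/def2-SVP, 10.9 kcal/mol at B3LYP/6-31G(d), 16.3 kcal/mol at PBE0-D3(BJ)/def2-TZVP, 20.1 kcal/mol at ωB97X-D/def2-TZVP and 18.6 kcal/mol at ωB97M-V/def2-TZVP.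

Now take the level that built the geometries as the yardstick, and walk along that line one stop at a time. At the first stop, with B3LYP-D3(BJ)/def2-SVP as the reference, B3LYP/6-31G(d)//B3LYP-D3(BJ)/def2-SVP gives a barrier, counted from the reactant at its lowest located minimum, that is 1.5 kcal/mol higher, in electronic energy in the gas phase. One stop along, with B3LYP-D3(BJ)/def2-SVP as the reference, PBE0-D3(BJ)/def2-TZVP//B3LYP-D3(BJ)/def2-SVP gives a barrier, counted from the reactant at its lowest located minimum, that is 6.9 kcal/mol higher, in electronic energy in the gas phase. At the stop after that, with B3LYP-D3(BJ)/def2-SVP as the reference, ωB97X-D/def2-TZVP//B3LYP-D3(BJ)/def2-SVP gives a barrier, counted from the reactant at its lowest located minimum, that is 10.7 kcal/mol higher, in electronic energy in the gas phase.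

Last comes where the step leads: to `C=C[C@@H](O[Se]C)C(C)=O`, with oxygen now on the carbon that bears the acetyl group.

This step shows a -10.6 kcal/mol reaction energy at ωB97M-V/def2-TZVP//B3LYP-D3(BJ)/def2-SVP in the gas phase, in electronic energy, between the reactant and the product, each at its lowest located minimum.

The blind forecast of -14.0 kcal/mol for the reaction energy in electronic energy between the reactant and the product, each at its lowest located minimum at ωB97M-V/def2-TZVP//B3LYP-D3(BJ)/def2-SVP in the gas phase turned out 3.4 kcal/mol too low.

The path carries a -11.5 kcal/mol reaction energy at ωB97M-V/def2-TZVP//B3LYP-D3(BJ)/def2-SVP in the gas phase, in electronic energy, between the minima at the two ends of the path.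

The path also has a -14.1 kcal/mol reaction energy at B3LYP-D3(BJ)/def2-SVP in the gas phase, in electronic energy, between the minima at the two ends of the path.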